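The bonds to be made and broken carry their atom labels in the reaction as drawn: `N[C:9](=O)[O:2][CH2:5]O>>O[CH:5]=[O:2].N[CH:9]=O`. In this step a carbon-hydrogen bond forms, a carbon-hydrogen bond breaks, a carbon-oxygen bond breaks and a carbon-oxygen single bond becomes a double bond; the steps of its class, steps that start from one molecule, taken from two public data sets and computed anew, all share this pattern of bonds between the same elements. Membership goes by the changing bonds and by which of them share an atom, not by what else the molecule bears; the largest member has 9 non-hydrogen atoms.

The reactant, hydroxymethyl carbamate, is a single open-chain molecule. C9 is a carbonyl carbon that also bears an amino group, and its third neighbour is O2. O2 links C9 to C5 and carries no further substituent. C5 bears a hydroxyl group and two hydrogens, of which H5 is the one that changes its partner. C5 and C9 are both bonded to O2. H5 therefore has to pass from one carbon to another carbon two bonds away. C5-H5 breaks and C9-H5 forms. C9-O2 breaks, which divides the molecule in two: O2 remains on C5, and H5 goes with C9. C5-O2 rises to a double bond. At the saddle point C9, H5, C5 and O2 form a ring of four atoms. The two products are formic acid, where C5 now carries O2 as a carbonyl oxygen, and formamide, where C9 now carries the former H5.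

Measured from the minimum at the reactant end of the path, the two barriers share one level, B3LYP-D3(BJ)/def2-SVP in the gas phase, which also gave geometries and harmonic frequencies; in this class one molecule passes through the saddle point. To the electronic barrier is added the change in zero-point energy, the energy that a molecule's vibrations keep even at absolute zero. This step has an electronic barrier of 79.1 kcal/mol; with zero-point energy it stands at 74.8 kcal/mol: a correction of -4.3 kcal/mol. Counted over 63 of the class's steps, the correction has a median of -4.3 kcal/mol; the middle four fifths reach from -5.5 kcal/mol to -3.4 kcal/mol; the step told here lies inside that range. On a further step of the class take 4.3 kcal/mol off the electronic barrier and keep a margin of 1.2 kcal/mol: that held in at least four of five counted steps. 79.1 kcal/mol less 4.3 kcal/mol leaves 74.8 kcal/mol; computed: 74.8 kcal/mol; the gap, 0.0 kcal/mol, lies inside the margin.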